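`n1c(C(C)(C)C)[c:2]c(N(C(=O)Nc2ccc3ccccc3c2)C[CH:3]=[CH2:8])n1C(=O)N1CCS(=O)(CC1)=O`

How far apart do C2 and C8 stand at the transition state, and what does joining them cost? The step as drawn is `n1c(C(C)(C)C)[c:2]c(N(C(=O)Nc2ccc3ccccc3c2)C[CH:3]=[CH2:8])n1C(=O)N1CCS(=O)(CC1)=O>>c12ccccc1ccc(NC(N1C[CH:3][CH2:8][c:2]3c1n(nc3C(C)(C)C)C(N1CCS(=O)(CC1)=O)=O)=O)c2`. In kind, the step is a six-membered ring closure by an aryl radical on an allyl group.

In the reactant, C2 is the radical centre of a five-membered ring with two adjacent nitrogen atoms. One neighbour of C2 carries a tert-butyl group. The other carries the nitrogen atom that holds both the allyl group and a urea carbonyl leading to a naphthyl group. The ring nitrogen next to that carbon bears a further carbonyl group, joined to a cyclic sulfone. The allyl group runs from its nitrogen through a methylene carbon to C3, which is double-bonded to the terminal carbon C8. One bond forms, C8-C2, and C8-C3 becomes a single bond. In the product the radical centre is C3.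

How long is the forming bond at the saddle point, and how far has C8-C3 stretched there? The calculation places C8-C2 at 2.36 Å in the transition structure, with C8-C3 measuring 1.34 Å in the transition structure. Beside these stand C8-C3 at 1.32 Å at the reactant end and C8-C3 at 1.49 Å at the path's product end. For the closed ring, the optimised structure has C8-C2 measuring 1.50 Å at the end of the path.

How large is the barrier, and where does the step end? For the energies, counting starts at the minimum at the start of the path, in gas-phase free energy (low modes treated after Grimme, 1 atm and 298 K). Behind structures and energies stands OrbMol v2 (a neural network potential). Closing the ring carries a barrier of 3.4 kcal/mol. The step comes with a -42.2 kcal/mol reaction energy between the two end minima. The path was followed from one starting conformer. The potential aims to copy ωB97M-V with def2-TZVPD.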